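`C=CC[N+:1](=[CH2:4])[O-:7].FC(F)(F)[CH:2]=[CH2:9]`

An allyl group on N1 and a trifluoromethyl group on C2 are the two substituents that stand on the reacting atoms as drawn: `C=CC[N+:1](=[CH2:4])[O-:7].FC(F)(F)[CH:2]=[CH2:9]>>C=CC[N:1]1[CH2:4][CH2:9][C@@H:2](C(F)(F)F)[O:7]1`. As drawn, from left to right, this step is a 1,3-dipolar cycloaddition of a nitrone to an alkene.

In the nitrone `C=CC[N+:1](=[CH2:4])[O-:7]`, N1 carries the allyl group, a double bond to the methylene carbon C4 and a single bond to O7; N1 bears the formal positive charge and O7 the formal negative charge. The alkene `FC(F)(F)[CH:2]=[CH2:9]` has two unlike ends. C2 bears the trifluoromethyl group and one hydrogen, and C9 is a methylene end with two hydrogens. The carbon-carbon double bond of the allyl group carries no label and stands unchanged on both sides of the arrow.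

Two bonds form, and they join the two molecules at both ends. C4-C9 forms between the two methylene carbons. O7-C2 forms between the oxygen and the carbon that bears the trifluoromethyl group. C4-N1 drops to a single bond, and C9-C2 drops to a single bond. N1 and O7 stay joined by a bond drawn single on both sides of the arrow.

At the saddle point the reacting atoms form a ring of five atoms, and the transition state is endo.

The drawn product is neutral and holds a new five-membered ring of N1, C4, C9, C2 and O7. In it N1 keeps the allyl group, C4 and C9 are methylene groups, and C2 is a stereocentre bearing the trifluoromethyl group and one hydrogen.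

On geometries from B3LYP-D3(BJ)/def2-SVP throughout: electronic energies in the gas phase, with barriers from the separated molecules. From M06-2X/def2-TZVP to ωB97M-V/def2-TZVP this step's barrier goes from 10.2 kcal/mol to 9.6 kcal/mol: by -0.6 kcal/mol. The class's own record, 299 steps computed alike: a median move of -0.7 kcal/mol, eight of ten from -1.3 kcal/mol to -0.2 kcal/mol: this step lies inside that span. For a next step of this class computed alike: add the class's median to the barrier at M06-2X/def2-TZVP and allow for 0.6 kcal/mol: so near the sum came to the barrier at ωB97M-V/def2-TZVP in eight of ten or more of these steps. This step's own sum, 9.5 kcal/mol, misses its barrier at ωB97M-V/def2-TZVP by 0.1 kcal/mol: within the allowance.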